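What happens, bond by bond, when `O=[c:9]1[o:5][n:4][c:7](-[c:6]2ccc(C(F)F)cc2)[o:1]1>>O=[C:9]=[O:5].FC(F)c1cc[c:6]([N:4]=[C:7]=[O:1])cc1` runs, and how high is its barrier?

The forecaster thought that N4-O5 would be the weakest link of the ring and would stretch first. Before following that thought further, let us read the drawing together. The ring has five members: C9, O5, N4, C7 and O1. C9 carries a carbonyl oxygen outside the ring, and C7 carries an aryl ring through C6, with a difluoromethyl group para to C6. On the right of the arrow stand carbon dioxide, which holds C9 and O5, and a molecule in which N4 is bonded to C6 on one side and to C7 on the other, with O1 on C7. So three bonds break, C6-C7, N4-O5 and C9-O1, and one new bond forms, C6-N4. C7-O1 and O5-C9 each rise to a double bond. As drawn, from left to right, this step is a loss of carbon dioxide from a dioxazolone to an isocyanate (the Lossen type).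

Now back to the forecaster's line of thought. The forecaster reasoned that C9 would begin to let go of O1 as the carbon dioxide took shape. It expected that release to trail the first bond cleavage, so C9-O1 should stay close to its single-bond value at the transition state. The forecaster thought that the slide of C6 from C7 toward N4 would be the last phase of the motion, and it expected the new C6-N4 bond to be still long at that point. The forecaster reasoned that bonds would have to break before much new bonding was gained, and it judged the barrier from that. The forecaster concluded that a largely broken N4-O5 bond, a migration barely begun and a slight stretch of C9-O1 would balance out in a central transition state.

Now to the calculation, one bond at a time. Take C9-O1 to begin with. The path opens with C9-O1 measuring 1.38 Å at the reactant end of the path, and the transition state has C9-O1 measuring 2.14 Å at the transition state. The forecast of 1.55 Å for C9-O1 came out 0.59 Å too short.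

Now the bond that forms. The other end of the path has C6-N4 measuring 1.39 Å at the product end of the path, and the transition state has C6-N4 measuring 2.15 Å at the transition state. The forecast of 2.10 Å for C6-N4 came out 0.05 Å too short, which counts as a hit.

The two remaining bonds complete the geometry. The path opens with N4-O5 measuring 1.40 Å at the reactant end of the path, and the transition state has N4-O5 measuring 1.93 Å at the transition state. For the link between the ring and the aryl group, the path opens with C6-C7 measuring 1.46 Å at the reactant end of the path, and the transition state has C6-C7 measuring 1.53 Å at the transition state.

The transition state carries a single imaginary frequency of 412i cm-1. What moves in that mode? N4-O5 makes up 43% of the stretching of the four forming and breaking bonds in the imaginary mode, and C9-O1 makes up 36% of the stretching of the four forming and breaking bonds in the imaginary mode. C6-N4 makes up 20% of the stretching of the four forming and breaking bonds in the imaginary mode, and C6-C7 makes up 1% of the stretching of the four forming and breaking bonds in the imaginary mode.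

Lengths are one way of following a bond, so let me add a second. By bond order is meant the Wiberg bond order in the IAO basis, by charge the IAO charge, at B3LYP-D3(BJ)/def2-SVP. The transition state shows an N4-O5 bond order of 0.35 at the transition state and a C9-O1 bond order of 0.19. Beside them stand a C6-N4 bond order of 0.16 and a C6-C7 bond order of 0.85. How far has each bond come? N4-O5 has covered 65% of the way to its product bond order, and C9-O1 has covered 81% of the way to its product bond order. So the forecaster's guess that the release of C9-O1 would trail the cleavage of N4-O5 does not hold at the transition state. C6-N4 has covered 15% of the way to its product bond order, and C6-C7 has covered 21% of the way to its product bond order. The four forming and breaking bonds have made 45% of their change in bond order on average, and the step has a synchronicity of 0.59 at the transition state. The path runs in one stage. And the look of the transition state as a whole? The blind forecast that the transition state would be central holds: this is a central transition state.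

O1 and O5 are the atoms to follow through the charges. The path opens with a charge of -0.30 e on O1 at the reactant end of the path, and the transition state has a charge of -0.47 e on O1 at the transition state. For the other oxygen, the path opens with a charge of -0.21 e on O5 at the reactant end of the path, and the transition state has a charge of -0.30 e on O5 at the transition state.

That leaves the energy, the part of your question still open. Everything from here on needs one convention: barriers are counted from the minimum at the reactant end of the path; unless something else is named they are given in electronic energy with zero-point energy, in the gas phase, at ωB97M-V/def2-TZVP//B3LYP-D3(BJ)/def2-SVP. Between the two ends, the calculation has a reaction energy in electronic energy with zero-point energy between the minima at the two ends of the path at ωB97M-V/def2-TZVP//B3LYP-D3(BJ)/def2-SVP in the gas phase that comes to -43.6 kcal/mol. One check concerns the surroundings: going from the gas phase to the SMD (solvation model based on density) continuum model of acetonitrile at B3LYP-D3(BJ)/def2-SVP, in electronic energy, moves the barrier, counted from the reactant at its lowest located minimum, by 0.5 kcal/mol, which counts as about the same. Likewise, going from the gas phase to the SMD (solvation model based on density) continuum model of toluene at B3LYP-D3(BJ)/def2-SVP, in electronic energy, moves the barrier, counted from the reactant at its lowest located minimum, by 0.1 kcal/mol, which counts as about the same. Finally, the height you asked about. In the calculation, the barrier in electronic energy with zero-point energy above the minimum at the reactant end of the path in the gas phase, always with the saddle point and the minima on both sides as optimised at B3LYP-D3(BJ)/def2-SVP, comes to 39.2 kcal/mol at B3LYP-D3(BJ)/def2-SVP, 38.5 kcal/mol at B3LYP/6-31G(d), 40.0 kcal/mol at ωB97X-D/6-311+G(d,p), 42.7 kcal/mol at ωB97X-D/def2-TZVP and 41.8 kcal/mol at ωB97M-V/def2-TZVP. The blind forecast of 33.0 kcal/mol for the barrier in electronic energy with zero-point energy above the minimum at the reactant end of the path at ωB97M-V/def2-TZVP//B3LYP-D3(BJ)/def2-SVP in the gas phase came out 8.8 kcal/mol too low.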